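Student: How high is the barrier when this ylide takes a hydrogen and a carbon from ethane in one step, and what does the transition state look like?

Tutor: Let us begin with what the forecaster could see. It had the two reactants, `N#C[CH-:4][NH+:8]=[CH2:6]` and `C[CH3:7]`, the product `C[CH2:7][CH2:6][NH:8][CH2:4]C#N`, and the list of bonds that change. It saw no number from any calculation. Read the drawings yourself. C4 carries the formal negative charge and the cyano group. N8 carries the formal positive charge and is drawn with a double bond to C6. In ethane, C7 is bonded to H7 and to a methyl group. Between reactants and product, C7-H7 breaks, C4-H7 forms and C6-C7 forms. The reacting atoms C4, N8, C6, C7 and H7 make a ring of five at the transition state, and the product is one neutral molecule.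

Now the reasoning toward the guesses. The forecaster reasoned that the cyano group steadies the negative charge on C4 and should make C4 a reluctant taker of hydrogen. The forecaster thought that the bond from C7 to H7 is strong and unpolarised, so ethane would be a poor partner. It reasoned that the ring of five would force a bent arrangement around the hydrogen. The forecaster concluded that these points should add to the height of the barrier. For the geometry, the forecaster expected a stretched contact between C4 and H7 and a wide gap between C6 and C7, because it thought that bonding between carbons develops later than hydrogen transfer. The forecaster judged that the transition state would be central.

Next, what the calculation gives. At the saddle point it finds lengths of 1.39 Å for C4-H7 and 2.38 Å for C6-C7 and 1.44 Å for C7-H7 at the transition state. A word on the other quantities: the charges are IAO charges and the bond orders are of Wiberg's kind, in the IAO basis, at B3LYP-D3(BJ)/def2-SVP on the data set's geometries. The calculation gives a C4-H7 bond order of 0.48 at the transition state, a C6-C7 bond order of 0.39 and a C7-H7 bond order of 0.45. On how far each has changed: C4-H7 stands at 52% of its change in bond order, and C6-C7 stands at 40% of its change in bond order. For the breaking bond, C7-H7 stands at 54% of its change in bond order. The bond drawn double in the ylide has a C6-N8 bond order of 1.37. Over all three, the three forming and breaking bonds have made 49% of their change in bond order on average, and the calculation gives a synchronicity of 0.91 at the transition state.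

Now the energies, with their convention: unless something else is named, an energy here is an electronic energy at B3LYP-D3/TZVP in the gas phase, and a barrier is counted from the separate reactants, each as the data set optimised it on its own. The energies are the RGD1 data set's own, at B3LYP-D3/TZVP; the set assigned the saddle point to this reaction with a trained classifier and reports no path followed from it at a DFT level; bond orders and charges are ours, at B3LYP-D3(BJ)/def2-SVP on the data set's geometries. The calculation gives a barrier in electronic energy at B3LYP-D3/TZVP in the gas phase (above the separate reactants, each as the data set optimised it on its own) that comes to 43.6 kcal/mol. For the step as a whole it gives a reaction energy of -33.3 kcal/mol in electronic energy at B3LYP-D3/TZVP in the gas phase (between the molecules of the two sides, each as the data set optimised it on its own). The way back has a 76.8 kcal/mol reverse barrier in electronic energy at B3LYP-D3/TZVP in the gas phase (above the product as the data set optimised it on its own).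

Then the verdicts, item by item. On the barrier: the blind forecast of 40.0 kcal/mol for the barrier in electronic energy at B3LYP-D3/TZVP in the gas phase (above the separate reactants, each as the data set optimised it on its own) was 3.6 kcal/mol too low. On the new bond to hydrogen: the blind forecast of 1.45 Å for C4-H7 at the transition state was 0.06 Å too long, which counts as a hit. On the new bond between carbons: the forecast of 2.20 Å for C6-C7 was 0.18 Å too short. On the position of the transition state: the blind forecast that the transition state would be central holds: this is a central transition state.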